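How far along its path does the saddle point of the step below lie, and where does that place stand among the steps of its class?

The reaction as drawn is `C[c:1]1[n:8][n:7][n:3](-c2ccc(C(F)F)cc2)[n:2]1>>C[C:1]#[N+:2][N-:3]c1ccc(C(F)F)cc1.[N:8]#[N:7]`. C1 carries a methyl group, and its ring neighbours are N2 and N8. N3 carries a phenyl ring, and that phenyl ring bears a difluoromethyl group at the position para to N3. N2, N7 and N8 carry no substituent. The two substituted ring atoms are therefore C1 and N3, with N2 between them on one side of the ring and N7 and N8 on the other. The ring of the reactant has five atoms: one carbon and four nitrogens.

The step drawn here, read from left to right, is a loss of dinitrogen from a 2,5-disubstituted tetrazole to a nitrile imine.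

Two bonds break, C1-N8 and N3-N7. C1-N8 is the link from the carbon to N8, and N3-N7 is the link from the substituted nitrogen to N7. Cutting these two links takes N7 and N8 out of the ring as `[N:8]#[N:7]`, a molecule of two atoms with a triple bond between them. No bond forms between atoms that were apart in the reactant. What remains is the open chain `C[C:1]#[N+:2][N-:3]c1ccc(C(F)F)cc1`, in which the atoms run C1, N2, N3. N2 and N3 stay bonded to each other. In that chain, C1 keeps its methyl group and is joined to N2 by a triple bond, and N2 bears a formal positive charge. N3 keeps its phenyl ring and bears a formal negative charge. The bond orders of C1-N2 and N7-N8 go up on the way from the ring to these two products. The methyl group, the phenyl ring and the difluoromethyl group stay as they are drawn. One molecule thus gives two. The question now is how far C1-N8 and N3-N7 have come at the saddle point.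

A bond's progress is the share made of its change in Wiberg bond order from end to end of the path; the energies, electronic, in the gas phase, at B3LYP-D3(BJ)/def2-SVP, count from the minimum at the reactant end of the path. 38.1 kcal/mol is the barrier, +17.1 kcal/mol the reaction energy. The saddle point has C1-N8 at 1.78 Å (bond order 0.54) and N3-N7 at 2.19 Å (bond order 0.31). 68%: so far, on the mean, the two breaking bonds have come at the saddle point; over 74 steps of the class, computed alike, the median is 68%, and the middle eight tenths run from 67% to 71%: this step lies at that median. Cut in two at their median reaction energy, +20.4 kcal/mol, these steps part so: the less uphill half has its saddle points at a median of 68%, the other half at 69%: in this class the two halves do not part clearly; this step is of the less uphill half. Beside two other classes computed alike, from the most downhill on, each with its median reaction energy and the median of how far the bonds have come at its saddle points: 45 steps of the kind an addition of a singlet carbene to an alkyne (a cyclopropene forms): -66.8 kcal/mol, 26%; 53 steps of the kind a [2+2] cycloaddition of a ketene with an alkene to a cyclobutanone: -28.4 kcal/mol, 41%; this step's own class, 74 steps: +20.4 kcal/mol, 68%.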